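What happens to the bonds when `C[C@@H:3]1[CH2:6][C:7](=O)[N:8]1C` comes apart into `C=CC` and `CN=C=O`, and how high is the climb?

Looking at the two sides of this step, the forecaster reasoned that the fragmentation would be costly. Let us follow that thought slowly, and start from what is drawn.

The reactant is a four-membered ring. C3 carries a methyl group, N8 carries another, C7 holds the carbonyl oxygen and C6 is a methylene. Notice which atoms are neighbours: C3 is bonded to C6 and N8, while C7 is bonded to C6 and N8. C6-C7 breaks and C3-N8 breaks. C6-C3 rises to a double bond and N8-C7 rises to a double bond. The fragments are the alkene `C=CC` and the isocyanate `CN=C=O`.

As drawn, from left to right, this step is a [2+2] cycloreversion of a beta-lactam to an alkene and an isocyanate.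

Now back to the cost. The forecaster reasoned that two sigma bonds would be lost and only pi bonds gained. It judged that opening the four-membered ring would repay a small part of that bill. The forecaster thought that a concerted path of this type would be orbitally disfavoured. It expected the transition state to twist and turn uneven to reach a tolerable electronic structure. The forecaster guessed a single figure for the barrier on this reasoning.

What about the two bonds that break? The forecaster reasoned that the nitrogen lone pair would already be delocalised toward the carbonyl. It thought that making N8-C7 a cumulated double bond would then cost little. It reasoned that C3-N8 could therefore lengthen a good way before C6-C7 followed. It expected the methyl group on C3 to help as that bond loosened. It expected C6-C7 beside the carbonyl to be the more reluctant bond. The forecaster guessed a length for each bond at the transition state, with C3-N8 the more stretched. The forecaster pictured both bonds as partly broken and the new pi bonds as partly formed. It concluded that the transition state would sit centrally between reactant and products.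

Now we can open the calculation, one question at a time. Barriers are counted from the reactant at its lowest located minimum; unless something else is named they are given in electronic energy with zero-point energy, in the gas phase, at ωB97X-D/def2-TZVP//B3LYP-D3(BJ)/def2-SVP. For the step as a whole the calculation finds a 15.7 kcal/mol reaction energy in electronic energy with zero-point energy between the separate, relaxed molecules of the two sides at ωB97X-D/def2-TZVP//B3LYP-D3(BJ)/def2-SVP in the gas phase. What does the path look like between the two sides? The path runs in one stage. How high is its top? On the geometries optimised at B3LYP-D3(BJ)/def2-SVP, the saddle point's and those of the minima on both sides, the barrier in electronic energy with zero-point energy above the reactant at its lowest located minimum in the gas phase comes to 51.7 kcal/mol at B3LYP-D3(BJ)/def2-SVP, 58.5 kcal/mol at PBE0-D3(BJ)/def2-SVP, 53.4 kcal/mol at PBE0-D3(BJ)/def2-TZVP, 53.8 kcal/mol at ωB97M-V/def2-TZVP and 55.3 kcal/mol at ωB97X-D/def2-TZVP. The blind forecast of 52.0 kcal/mol for the barrier in electronic energy with zero-point energy above the reactant at its lowest located minimum at ωB97X-D/def2-TZVP//B3LYP-D3(BJ)/def2-SVP in the gas phase lies 3.3 kcal/mol under the calculated value.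

Let us go on to the geometry, taking one bond at a time. Take the carbon-carbon bond that breaks. The path sets out from a C6-C7 distance of 1.54 Å at the reactant end of the path. It arrives at a C6-C7 distance of 1.89 Å at the transition state. The forecast of 2.05 Å for C6-C7 is 0.16 Å longer than the calculated value.

Now the carbon-nitrogen bond. Here the path sets out from a C3-N8 distance of 1.47 Å at the reactant end of the path. It arrives at a C3-N8 distance of 2.30 Å at the transition state. The forecast of 2.15 Å for C3-N8 is 0.15 Å shorter than the calculated value and counts as a hit.

Lengths are one view of the saddle point, and the electrons give another. By bond order is meant the Wiberg bond order in the IAO basis, by charge the IAO charge, at B3LYP-D3(BJ)/def2-SVP. Charges are worth reading atom by atom, each beside the same atom at the start. The nitrogen opens with -0.20 e on N8 at the reactant end of the path and reaches -0.44 e on N8 at the transition state. The carbonyl carbon opens with 0.42 e on C7 at the reactant end of the path and reaches 0.46 e on C7 at the transition state.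

Bond orders come next, and they let us ask how far each change has gone. The two bonds that break stand at C6-C7 with a bond order of 0.47 and C3-N8 with a bond order of 0.17. The two bonds that end as double bonds show C6-C3 with a bond order of 1.39 and N8-C7 with a bond order of 1.57. Put these on a common scale. C6-C7 stands at 50% of its change in bond order, and C3-N8 stands at 83% of its change in bond order. Along the path C3-N8 changes before C6-C7. The two breaking bonds have made 66% of their change in bond order on average at the transition state. The calculation adds a synchronicity of 0.75 at the transition state. The blind forecast that the transition state would be central does not hold: this is a late transition state.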